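Which bonds change in this step, you ask? Let us take it from the drawing, where every labelled atom has a job: `CCc1sc(-c2cc[nH]n2)c2c1[C:3](=[O:6])CC(C)(C)C2.[RuH2:1]<-1<-2(<-[NH:5](CC[P]2(C(C)C)C(C)C)CC[P]1(C(C)C)C(C)C)<-[C-]#[O+]>>CCc1sc(-c2cc[nH]n2)c2c1[C@@H:3]([O-:6])CC(C)(C)C2.[RuH+:1]<-1<-2(<-[NH:5](CC[P]2(C(C)C)C(C)C)CC[P]1(C(C)C)C(C)C)<-[C-]#[O+]`. In the drawing C3-H1 forms while Ru1-H1 breaks. The step is the shift of a hydride from a pincer complex of ruthenium to a carbonyl group, as far as the ion pair.

Begin with the organic partner. C3 and O6 form a ketone, and C3 sits in a carbocyclic ring fused to a thiophene. That thiophene carries an ethyl group and a pyrazole, and the carbocycle bears a dimethyl-substituted carbon. None of these groups changes its connections anywhere in the drawing, which leaves your attention free for the ketone. The origin of both energies and geometries is OrbMol v2 (a neural network potential).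

Now turn to the metal partner. At the start Ru1 carries carbon monoxide and an amine pincer with two diisopropylphosphino arms. Besides H1, Ru1 holds a further hydride, which stays in place, and N5 of the pincer bears H5. After the step, C3 carries the former H1 and is drawn as a defined stereocentre, O6 is an alkoxide with a negative charge, and Ru1 carries a positive charge.

The drawing leaves several questions open. Do the partners wait apart before anything moves? At the start the two drawn molecules make up one complex. How far has H1 travelled at the top of the climb? At the saddle point C3-H1 stands at 1.56 Å, and Ru1-H1 is 1.77 Å in the transition state. What is the ketone doing meanwhile? O6-C3 is 1.27 Å at the saddle point. What about the group on the nitrogen? At the transition state N5-H5 comes to 1.03 Å, and O6···H5 reads 1.83 Å at the saddle. At the transition state Ru1-N5 reads 2.17 Å. What path does each hydrogen take between its neighbours? At the saddle point the angle Ru1-H1-C3 comes to 139°, and at the saddle point the angle N5-H5-O6 comes to 154°.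

Do the partners separate once H1 has arrived? At the end H5 is still on N5 and holds O6, and the two ions lie together as a pair. Has H1 let go of the metal entirely? At the end H1 still bridges to Ru1, although the drawing gives no bond. No bond lengths are given for the start and the end, as too few were checked. OrbMol v2 imitates ωB97M-V/def2-TZVPD; a small network taught at that level on similar steps corrected its electronic energies.

Now we can turn to the energies, the last thing you need. The zero is the first minimum, with gas-phase electronic energy. The climb from the complex costs an activation barrier of 15.9 kcal/mol. The barrier is counted from a single arrangement and conformer of the partners, and a lower one is not ruled out. The step ends 13.5 kcal/mol above its start, leaving an activation barrier of 2.4 kcal/mol for the way back. One barrier of the step, forward or back, is near the error of the method. Keep in mind what H1 is as you read these figures. The electronic energies contain no zero-point energy, while a hydrogen moves in this step.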